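Both paths start from the same two molecules, the azide `CS(=O)(=O)[N:3]=[N+:6]=[N-:1]` and the alkene `CC[C:9](C=O)=[CH2:5]`. In the azide, N3 carries the methanesulfonyl group, N6 is the central nitrogen and N1 is the terminal one. In the alkene, C9 carries an ethyl group and a formyl group, and C5 is the methylene end of the double bond. Each path joins the two ends of the azide to the two ends of that double bond: two bonds form, and a ring of five atoms closes, made up of N3, N6, N1, C5 and C9. On both paths N3-N6 drops to a single bond, and C9-C5 drops to a single bond as well. In both products a double bond joins N6 and N1, and C9 keeps its ethyl and formyl groups.

The fork lies in how the ends are paired. On the path named substituted carbon at substituted nitrogen, N3-C9 and N1-C5 form: `CS(=O)(=O)[N:3]=[N+:6]=[N-:1].CC[C:9](C=O)=[CH2:5]>>CC[C@@:9]1(C=O)[N:3](S(C)(=O)=O)[N:6]=[N:1][CH2:5]1`. Its product is `CC[C@:9]1(C=O)[CH2:5][N:1]=[N:6][N:3]1S(C)(=O)=O`, in which the nitrogen with the methanesulfonyl group is bonded to the ring carbon with the ethyl and formyl groups. On the path named substituted carbon at terminal nitrogen, N3-C5 and N1-C9 form: `CS(=O)(=O)[N:3]=[N+:6]=[N-:1].CC[C:9](C=O)=[CH2:5]>>CC[C@:9]1(C=O)[N:1]=[N:6][N:3](S(C)(=O)=O)[CH2:5]1`. Its product is `CC[C@@]1(C=O)CN(S(C)(=O)=O)N=N1`, in which the same nitrogen is bonded to the methylene carbon of the ring. Three questions stay open. How long are the two new bonds at each transition state? How high is each barrier, and how far apart do the two lie? Where do the two transition states differ?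

The reacting atoms form a ring of five atoms at each transition state, and in both structures the non-reacting carbonyl group on C9 is s-cis, with its oxygen on the same side of its bond to C9 as the double bond between C9 and C5. For the pairing of N3 with C9, the optimised structure gives the distances directly: N3-C9 at the transition state of the substituted carbon at substituted nitrogen path, 2.21 Å, is longer than N1-C5, 2.03 Å. For the rival pairing, N1-C9 at the transition state of the substituted carbon at terminal nitrogen path, 2.30 Å, is longer than N3-C5, 2.02 Å.

Now the energies. Here the level is ωB97M-V/def2-TZVP//B3LYP-D3(BJ)/def2-SVP in the gas phase, energies are told in electronic energy and a barrier is measured from the separated molecules, save where something else is named. How high does each path reach? In the calculation, the barrier in electronic energy above the separated molecules at ωB97M-V/def2-TZVP//B3LYP-D3(BJ)/def2-SVP in the gas phase on the substituted carbon at substituted nitrogen path, 19.4 kcal/mol, and that on the substituted carbon at terminal nitrogen path, 19.1 kcal/mol, are about the same. Stated as a gap, the barrier in electronic energy above the separated molecules at ωB97M-V/def2-TZVP//B3LYP-D3(BJ)/def2-SVP in the gas phase of the substituted carbon at terminal nitrogen path and that of the substituted carbon at substituted nitrogen path lie 0.3 kcal/mol apart, which counts as about the same. On the choice between the two ring products, the substituted carbon at terminal nitrogen path and the substituted carbon at substituted nitrogen path lie too close to name a winner.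

The two transition states can still be set side by side, one question at a time. For the terms used next, charges are IAO charges and bond orders are Wiberg bond orders in the IAO basis, at B3LYP-D3(BJ)/def2-SVP. Where do the saddle points stand along their paths? Here the transition state is early in both paths. What of the nitrogen that carries the methanesulfonyl group? For this atom, the charge on N3 at the transition state of the substituted carbon at substituted nitrogen path, -0.46 e, is more negative than that at the transition state of the substituted carbon at terminal nitrogen path, -0.41 e. The terminal nitrogen comes next: the charge on N1 at the transition state of the substituted carbon at substituted nitrogen path, -0.12 e, and that at the transition state of the substituted carbon at terminal nitrogen path, -0.12 e, are about the same. And the two alkene carbons? The structure with N3 opposite C9 shows C9 with a charge of 0.02 e at the transition state of the substituted carbon at substituted nitrogen path and C5 with a charge of -0.25 e. The rival structure shows C9 with a charge of -0.07 e at the transition state of the substituted carbon at terminal nitrogen path and C5 with a charge of -0.20 e.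

The two ring products are compared in turn: the reaction energy in electronic energy between the separate, relaxed molecules of the two sides at ωB97M-V/def2-TZVP//B3LYP-D3(BJ)/def2-SVP in the gas phase on the substituted carbon at substituted nitrogen path, -26.3 kcal/mol, and that on the substituted carbon at terminal nitrogen path, -26.0 kcal/mol, are about the same. Finally, the barriers once more, from the method of the geometries: the barrier in electronic energy above the separated molecules at B3LYP-D3(BJ)/def2-SVP in the gas phase on the substituted carbon at substituted nitrogen path, 11.3 kcal/mol, and that on the substituted carbon at terminal nitrogen path, 11.2 kcal/mol, are about the same.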